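`COC(=O)[C:3]1=[CH:6][CH:2]=[CH:5]C1.FC(F)(F)[CH:7]=[O:4]>>COC(=O)[C@@:3]12C[C@@H:5]([CH:2]=[CH:6]1)[C@H:7](C(F)(F)F)[O:4]2`

`C[C:3]1=[CH:6][CH:2]=[CH:5]C1.FC(F)(F)[CH:7]=[O:4]>>C[C@@:3]12C[C@@H:5]([CH:2]=[CH:6]1)[C@H:7](C(F)(F)F)[O:4]2`

The two reactions drawn here belong to one class: read from left to right, each is a hetero-Diels-Alder reaction of a diene with a heterodienophile.

The single change between the two structures is the group on C3: the methoxycarbonyl member carries a methoxycarbonyl group there, and the methyl member carries a methyl group. Everything else in the drawings is common to the two. Each diene is a cyclopentadiene, a ring of five carbon atoms with the double bonds C6-C3 and C5-C2, linked through the single bond C2-C6; the fifth ring atom is an unlabelled methylene carbon that joins C3 and C5. The heterodienophile in each reaction is the same aldehyde, with a trifluoromethyl group and a hydrogen on C7 and a double bond C7-O4.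

In each reaction two new bonds form: C5-C7 joins the diene end C5 to the aldehyde carbon, and C3-O4 joins the diene end C3 to the aldehyde oxygen. C6-C3, C5-C2 and C7-O4 each drop to a single bond, and C2-C6 rises to a double bond. The varied group sits directly on C3, an atom that gains a bond. Each product is a bridged bicycle: the atoms C3, C6, C2, C5, C7 and O4 make a ring of six, and the methylene carbon spans C3 and C5.

Either member's barrier starts from the separated molecules; both levels are asked on one set of geometries, optimised at B3LYP-D3(BJ)/def2-SVP; no lower barrier is named where the two lie within 1.0 kcal/mol; all barriers here are electronic energies in the gas phase. The members are compared by their exo transition states, and the endo ones are left out.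

At B3LYP/def2-SVP, the methoxycarbonyl member has a barrier of 18.2 kcal/mol and the methyl member one of 11.2 kcal/mol; the methyl member's is the lower by 7.0 kcal/mol.

At B3LYP-D3(BJ)/def2-SVP one finds a barrier of 11.0 kcal/mol for the methoxycarbonyl member and of 4.1 kcal/mol for the methyl member; the gap is 6.9 kcal/mol, and the lower barrier is the methyl member's.

With the change of level the methoxycarbonyl member's barrier moves by -7.2 kcal/mol and the methyl member's by -7.1 kcal/mol; with its sign, as the methyl member's barrier less the methoxycarbonyl member's, the gap reads -7.0 kcal/mol and then -6.9 kcal/mol: a move of 0.1 kcal/mol.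

With 509 pairs of 516 reactions of this class counted, a barrier's move has a median size of 7.2 kcal/mol, a gap's move one of 0.3 kcal/mol, and eight of ten gaps move by no more than 0.8 kcal/mol; where the gap is called at B3LYP/def2-SVP, in 349 pairs, the order holds at B3LYP-D3(BJ)/def2-SVP in 322, turns in 2 and is too close to call in 25; this pair is one of those counted.

Should a further pair of this class come up, the gap at B3LYP/def2-SVP carries over to B3LYP-D3(BJ)/def2-SVP as it is, within 0.8 kcal/mol in eight cases of ten; the barriers themselves move at least twice as far: 7.2 kcal/mol in the median against 0.3 kcal/mol; how true either level is lies outside these numbers.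

This pair's gap moves by 0.1 kcal/mol, within the 0.8 kcal/mol that eight of ten keep; and the order stands: the lower barrier is the methyl member's at B3LYP/def2-SVP and at B3LYP-D3(BJ)/def2-SVP.

How often such an estimate holds was counted on some computed cases of the class; for further cases it may hold less often.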